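Read the drawing at its reacting atoms: `O=[N+]([O-])c1cccc(C[C:7][F:2])c1.CC[SiH3:5]>>CC[SiH2:5][C@@H:7](Cc1cccc([N+](=O)[O-])c1)[F:2]`. C7 carries F2 and a methylene group, and that methylene group is joined to a benzene ring with a nitro group in the meta position. Si5 carries an ethyl group, H5 and two further hydrogens.

The step drawn here, read from left to right, is an insertion of a singlet carbene into the Si-H bond of a hydrosilane.

Partner A is `O=[N+]([O-])c1cccc(C[C:7][F:2])c1`, which bears F2 and C7, and partner B is `CC[SiH3:5]`, which bears H5 and Si5.

Two bonds form at C7, namely C7-Si5 and C7-H5, and Si5-H5 breaks. What remains open is how the path runs between the two sides, how far each bond has come at the saddle point, and how high the climb is. How does the path run? The path runs in two stages through a single transition state, with no minimum between them.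

What are the distances between the reacting atoms at the saddle point? The optimised structure has 2.50 Å for C7-Si5 and 1.94 Å for C7-H5 and 1.53 Å for Si5-H5 at the transition state. For scale, the same atom pairs show an Si5-H5 distance of 1.50 Å at the reactant end of the path, a C7-Si5 distance of 1.93 Å at the product end of the path and a C7-H5 distance of 1.11 Å.

How far has each bond come? The charges are IAO charges and the bond orders are of Wiberg's kind, in the IAO basis, at B3LYP-D3(BJ)/def2-SVP. C7-Si5 has covered 24% of the way to its product bond order at the transition state, and C7-H5 has covered 17% of the way to its product bond order. Si5-H5 has covered 18% of the way to its product bond order, and at the transition state, Si5-H5 and C7-H5 are about equally far along. On average the three forming and breaking bonds stand at 20% of their change in bond order at the transition state, and the transition state is early.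

Which partner gives electrons? Partner B has given up 0.07 e of charge at the transition state, and partner A has taken up 0.07 e of charge at the transition state. Among the frontier orbitals, the gap from the HOMO of partner B to the LUMO of partner A at B3LYP-D3(BJ)/def2-SVP, 5.7 eV, is smaller than the gap from the HOMO of partner A to the LUMO of partner B at B3LYP-D3(BJ)/def2-SVP, 7.7 eV.

What does the climb come to? Here the level is ωB97M-V/def2-TZVP//B3LYP-D3(BJ)/def2-SVP in the gas phase, energies are told in free energy (harmonic, 1 M) and a barrier is measured from the separated molecules, save where something else is named. The calculation gives a barrier of 8.1 kcal/mol at ωB97M-V/def2-TZVP//B3LYP-D3(BJ)/def2-SVP in the gas phase, in free energy (harmonic, 1 M), above the separated molecules.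

What does it cost to bend each partner into shape? The electronic distortion energy of partner A at B3LYP-D3(BJ)/def2-SVP in the gas phase, 1.0 kcal/mol, is smaller than that of partner B, 2.4 kcal/mol. Against that cost stands an electronic interaction energy of -9.4 kcal/mol between the two distorted partners at the transition state at B3LYP-D3(BJ)/def2-SVP in the gas phase.

And where does the step end? Its end lies at a reaction energy of -66.8 kcal/mol at ωB97M-V/def2-TZVP//B3LYP-D3(BJ)/def2-SVP in the gas phase, in free energy (harmonic, 1 M), between the separate, relaxed molecules of the two sides.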